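In `c1ccc(/[C:2]([CH3:7])=[CH:6]/[CH:4]=[O:9])nc1>>c1ccc([C:2](=[CH2:7])/[CH:6]=[CH:4]\[OH:9])nc1`, the bonds that have to be made and broken are H7-O9, which forms, and H7-C7, which breaks. The step drawn here, read from left to right, is a [1,5] sigmatropic shift of hydrogen from a methyl group, cis to the carbonyl group, to the oxygen of an enone or enal, giving a dienol. The reactant is an unsaturated aldehyde: O9 is the carbonyl oxygen, doubly bonded to C4, which carries one hydrogen and is joined to C6. C6 also bears one hydrogen and stands in a carbon-carbon double bond to C2. Two other substituents sit on C2: the methyl carbon C7, which holds H7 and two other hydrogens, and a pyridine ring, attached through the ring carbon next to its nitrogen. Along the chain of heavy atoms, C7-C2 rises to a double bond and C6-C4 rises to a double bond, while C2-C6 drops to a single bond and C4-O9 drops to a single bond. The product is new in two places: C7 is now a methylene end, and O9 now bears the former H7 as a hydroxyl group on C4. On geometries from B3LYP-D3(BJ)/def2-SVP throughout: electronic energies in the gas phase, with barriers from the reactant at its lowest located minimum. +0.4 kcal/mol: by so much this step's barrier moves from B3LYP-D3(BJ)/def2-SVP, 28.7 kcal/mol, to B3LYP-D3(BJ)/def2-TZVP, 29.1 kcal/mol. Computed alike, 225 steps of its class show a median move of +1.1 kcal/mol; eight of ten are found in the span from +0.7 kcal/mol to +1.7 kcal/mol: this step lies under the lower end of that span. The class's median added to the barrier at B3LYP-D3(BJ)/def2-SVP estimates the barrier at B3LYP-D3(BJ)/def2-TZVP for a next step computed alike, 0.6 kcal/mol being the allowance: no fewer than eight of ten counted steps lay within the allowance. With nothing added this step's barriers at B3LYP-D3(BJ)/def2-SVP and at B3LYP-D3(BJ)/def2-TZVP lie 0.4 kcal/mol apart; counting the median in, the sum is 29.8 kcal/mol, the distance 0.7 kcal/mol: outside the allowance; for this one step adding the median widens the miss. This step is one of the 225 steps counted.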